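I write the step down: `c1(c(Cl)ccc(c1)NC(Nc1ccc(cc1)Nc1nc([cH:8][cH:4]n1)NC1CCCCC1)=O)C(F)(F)F.[CH3:9]>>N1C(Nc2ccc(cc2)NC(=O)Nc2ccc(c(C(F)(F)F)c2)Cl)=N[C](NC2CCCCC2)[C@H:8]([CH:4]=1)[CH3:9]`. One bond has to be made: C8-C9, joining ring carbon C8 to the methyl carbon C9. Nothing has to be broken. C4-C8 becomes single. As drawn, the step is an addition of a small carbon radical to a carbon of a six-membered aromatic ring. Now the neighbours. The ring holds four carbons and two nitrogens. C8 carries a hydrogen and sits beside the ring carbon with the cyclohexylamino group. C4 carries a hydrogen and sits beside a ring nitrogen. The arylamino group stands on the carbon between the two ring nitrogens. In the product as drawn, C8 has four partners: C4, C9, its hydrogen and the carbon with the cyclohexylamino group. That same carbon bears the unpaired electron. C4 is drawn with a double bond to a ring nitrogen. Two questions come next. How close is C9 to C8 in the transition state? How much has C4-C8 changed there? I take the reactant for comparison: it has C4-C8 of length 1.37 Å in the path's first minimum. The transition state has C8-C9 at 2.19 Å at the saddle and C4-C8 at 1.40 Å at the saddle point. The product has C8-C9 of length 1.54 Å at the product end of the path and C4-C8 at 1.50 Å at the end of the path. I have the geometry. How high does the barrier lie, and where does the step finish? For the energies I fix the setting: gas-phase free energy (298 K, 1 atm, low modes treated after Grimme), with barriers counted from the separate molecules. The structures and energies were computed with a neural network potential, OrbMol v2. The climb comes out as an 18.7 kcal/mol barrier. For the step as a whole I write down a reaction energy of -4.7 kcal/mol, between the separate, relaxed molecules of both sides. One starting conformer underlies the barrier. The potential approximates ωB97M-V with def2-TZVPD. The energy of the separated reactants was raised by four tenths of a kcal/mol, to agree with DFT on related steps.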